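At the reactant end of the path, every bond stands as drawn on the left of `CC(=O)/[CH:4]=[CH:7]/[CH2:1][SiH2:8]C>>CC(=O)[C@@H:4]([SiH2:8]C)[CH:7]=[CH2:1]`. On that side a carbonyl group bearing a methyl group is joined to C4. C4 and C7 share a double bond, C7 is joined by a single bond to the methylene carbon C1, and C1 carries Si8, a silicon atom with two hydrogens and a methyl group. On the right, Si8 sits on C4, which also holds the carbonyl group and one hydrogen and is now a stereocentre, while C7 and C1 make up a terminal vinyl group. Comparing the two sides, Si8-C4 forms and Si8-C1 breaks. C7-C4 drops to a single bond, and C1-C7 rises to a double bond. As drawn, from left to right, this step is a 1,3-silyl shift of an allylsilane. The carbons C1, C7 and C4 stay linked in the same sequence on both sides, with Si8 at one end of this unit on the left and at the other end on the right. The silicon atom keeps its methyl group and its two hydrogens, and the carbonyl carbon keeps its neighbours. Three matters are open: where the saddle point lies, how high it stands, and how the two silicon bonds share out their change in time.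

Throughout, energies are given in electronic energy at B3LYP-D3(BJ)/def2-SVP in the gas phase, unless something else is named, and a barrier is counted from the minimum at the reactant end of the path. Likewise, by bond order is meant the Wiberg bond order in the IAO basis. The atom to watch is Si8, with its contacts to C4 and C1. For Si8, 2% into the stretch of the path in which the bonds change, the electronic energy at B3LYP-D3(BJ)/def2-SVP in the gas phase stands at 18.0 kcal/mol above the minimum at the reactant end of the path; Si8-C4 is 3.00 Å long (bond order 0.03), Si8-C1 is 1.95 Å long (0.78).

Where on the path does the transition state lie? The transition state comes at 57% of the stretch of the path in which the bonds change. The two forming and breaking bonds have made 52% of their change in bond order at the transition state, on average: by that measure (under 40% early, over 60% late) it is central; where it lies on the way, in per cent of the stretch, is another measure. At this saddle point the oxygen of the carbonyl group on C4 stands on the same side of its bond to C4 as C7-C4, the shape called s-cis.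

How high does the saddle point stand? The calculation assigns it a barrier in electronic energy above the minimum at the reactant end of the path at B3LYP-D3(BJ)/def2-SVP in the gas phase that comes to 41.6 kcal/mol. Beside it stands a barrier in electronic energy above the minimum at the reactant end of the path at ωB97M-V/def2-TZVP//B3LYP-D3(BJ)/def2-SVP in the gas phase that comes to 40.6 kcal/mol. Along the path the bonds change in one stage.

Do Si8-C4 and Si8-C1 change at the same time, or one after the other? Along the path Si8-C4 lags behind Si8-C1. At the transition state, Si8-C4 is less advanced than Si8-C1. In terms of place along the path, Si8-C1 is half changed at 40% of the stretch of the path in which the bonds change, and Si8-C4 is half changed at 72% of that stretch.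

Si8 is once more the atom to look at, with its contacts to C4 and C1. There, 99% into the stretch of the path in which the bonds change, the electronic energy at B3LYP-D3(BJ)/def2-SVP in the gas phase stands at 21.7 kcal/mol above the minimum at the reactant end of the path; Si8-C4 is 1.99 Å long (bond order 0.72), Si8-C1 is 2.87 Å long (0.03). The point at 99% of that stretch is not the path's end: its energy stands 19.1 kcal/mol above the minimum at the product end of the path. The step carries a 2.6 kcal/mol reaction energy in electronic energy between the minima at the two ends of the path at B3LYP-D3(BJ)/def2-SVP in the gas phase.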